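Notes to self on this ring, structures first. The reactant `O=[c:9]1[o:6][c:5](-c2ccc(-c3cccnc3)cc2)[n:4][s:3]1` is a five-membered ring made of C9, O6, C5, N4 and S3. C5 carries a phenyl ring, and that phenyl ring carries a pyridine ring at its para position. C9 carries the carbonyl oxygen and is bonded to both O6 and S3. N4 and S3 carry no substituent, and they are bonded to each other.

The step as drawn: `O=[c:9]1[o:6][c:5](-c2ccc(-c3cccnc3)cc2)[n:4][s:3]1>>O=[C:9]=[O:6].c1cncc(-c2ccc([C:5]#[N+:4][S-:3])cc2)c1`.

The step drawn here, read from left to right, is a loss of carbon dioxide from a 1,3,4-oxathiazol-2-one to a nitrile sulfide.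

Two bonds break, C5-O6 and S3-C9. C9-O6 rises to a double bond. C9 leaves with O6 and the carbonyl oxygen as `O=C=O`. C5, N4 and S3 remain on the aryl group as `[S-:3][N+:4]#[C:5]c1ccc(-c2cccnc2)cc1`, where C5-N4 is drawn as a triple bond, N4 carries a formal plus charge and S3 a formal minus charge.

Open points: how high is the saddle point above the reactant, what is the reaction energy, and how far do these two numbers differ from level to level?

All the geometries come from one level: the saddle point and the minima on both sides were optimised at B3LYP-D3(BJ)/def2-SVP in the gas phase, and every other level below is a single point on those geometries. Unless something else is named, an energy here is an electronic energy at B3LYP-D3(BJ)/def2-SVP in the gas phase, and a barrier is counted from the reactant at its lowest located minimum.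

The climb for this ring opening comes out as a barrier of 33.9 kcal/mol in electronic energy above the reactant at its lowest located minimum at B3LYP-D3(BJ)/def2-SVP in the gas phase. The overall balance of the step is a 14.5 kcal/mol reaction energy in electronic energy between the separate, relaxed molecules of the two sides at B3LYP-D3(BJ)/def2-SVP in the gas phase.

Keeping that basis set, the next level is B3LYP/def2-SVP. The step there has a barrier of 34.0 kcal/mol in electronic energy above the reactant at its lowest located minimum at B3LYP/def2-SVP//B3LYP-D3(BJ)/def2-SVP in the gas phase. Its overall balance is a 9.7 kcal/mol reaction energy in electronic energy between the separate, relaxed molecules of the two sides at B3LYP/def2-SVP//B3LYP-D3(BJ)/def2-SVP in the gas phase. At B3LYP-D3(BJ)/def2-SVP, in electronic energy, the D3(BJ) dispersion term moves the barrier, counted from the reactant at its lowest located minimum, by 0.2 kcal/mol, which counts as about the same.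

Now the basis set changes and the dispersion term stays, which makes B3LYP-D3(BJ)/6-31G(d). This single point gives a barrier of 34.3 kcal/mol in electronic energy above the reactant at its lowest located minimum at B3LYP-D3(BJ)/6-31G(d)//B3LYP-D3(BJ)/def2-SVP in the gas phase. For the whole step it gives a 15.1 kcal/mol reaction energy in electronic energy between the separate, relaxed molecules of the two sides at B3LYP-D3(BJ)/6-31G(d)//B3LYP-D3(BJ)/def2-SVP in the gas phase. In terms of the shift, going from B3LYP-D3(BJ)/def2-SVP to B3LYP-D3(BJ)/6-31G(d)//B3LYP-D3(BJ)/def2-SVP, in electronic energy in the gas phase, moves the barrier, counted from the reactant at its lowest located minimum, by 0.4 kcal/mol, which counts as about the same.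

Two levels remain. The first of them gives a barrier of 38.2 kcal/mol in electronic energy above the reactant at its lowest located minimum at M06-2X/6-311+G(d,p)//B3LYP-D3(BJ)/def2-SVP in the gas phase. For the whole step it has a 15.6 kcal/mol reaction energy in electronic energy between the separate, relaxed molecules of the two sides at M06-2X/6-311+G(d,p)//B3LYP-D3(BJ)/def2-SVP in the gas phase. As a shift, going from B3LYP-D3(BJ)/def2-SVP to M06-2X/6-311+G(d,p)//B3LYP-D3(BJ)/def2-SVP, in electronic energy in the gas phase, raises the barrier, counted from the reactant at its lowest located minimum, by 4.3 kcal/mol.

The second of them gives a barrier of 41.3 kcal/mol in electronic energy above the reactant at its lowest located minimum at M06-2X/6-31G(d)//B3LYP-D3(BJ)/def2-SVP in the gas phase. Its balance for the whole step is a 20.0 kcal/mol reaction energy in electronic energy between the separate, relaxed molecules of the two sides at M06-2X/6-31G(d)//B3LYP-D3(BJ)/def2-SVP in the gas phase. As a shift again, going from B3LYP-D3(BJ)/def2-SVP to M06-2X/6-31G(d)//B3LYP-D3(BJ)/def2-SVP, in electronic energy in the gas phase, raises the barrier, counted from the reactant at its lowest located minimum, by 7.5 kcal/mol.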